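Start with what sits on the reacting atoms in `COC(=O)[C:6]#[N+:8][S-:3].C[C:4](C)=[CH:5]OC(F)(F)F>>COC(=O)[C:6]1=[N:8][S:3][C@@H:5](OC(F)(F)F)[C:4]1(C)C`. In the sulfur-bearing reactant a methyl ester hangs on C6. C6 is triply bonded to N8, which has a formal plus charge, and N8 is joined to S3, which has a formal minus charge. That makes a chain of three atoms, with the ester at the carbon end and no further group at the sulfur end. The other reactant is an alkene with its double bond at C4-C5. C4 carries two methyl groups and no hydrogen. C5 carries one hydrogen and a trifluoromethoxy group, bound through its oxygen. The two alkene carbons are therefore quite different ends.

The product as drawn tells how the two molecules join. C6 bonds to C4, the carbon with the two methyl groups, and S3 bonds to C5, the carbon with the trifluoromethoxy group. Two bonds form, one at each end of the chain, so a ring closes. The ring as drawn has five atoms: C6, N8, S3, C5 and C4. The formal charges are gone from the drawing: N8 is a neutral ring nitrogen, double-bonded to C6, and S3 is a neutral sulfur with two single bonds. The ester stays on C6, outside the ring. C4 ends up bonded to four carbons: its two methyl groups, C6 and C5. C5 ends up with four different neighbours, namely hydrogen, oxygen, sulfur and C4, which makes it a stereocentre in the product. The bonds inside the ester and the trifluoromethoxy group stay as they were.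

The calculation treats all this as one step through one saddle point. How high is that saddle point?

Each number in a solvent rests on single points at the gas-phase geometries, in electronic energy at B3LYP-D3(BJ)/def2-SVP, and is set against the gas phase; the barrier is counted from the complex of the two partners; up to 0.5 kcal/mol counts as about the same. For the closing of this ring the calculation gives a barrier of 17.3 kcal/mol in the gas phase. In the conductor-like model acetonitrile raises the barrier by 0.1 kcal/mol and toluene raises it by 0.1 kcal/mol: both count as about the same as in the gas phase. In SMD acetonitrile raises the barrier by 0.9 kcal/mol and toluene raises it by 1.0 kcal/mol. For toluene SMD leaves the barrier 0.9 kcal/mol above the conductor-like model's, the larger of the two gaps between the models. Charges are IAO charges. The labelled atoms are C6, N8 and S3 of the three-atom chain and C4 and C5 of the alkene; at them C6-C4 and S3-C5 form, C6-N8 drops to a double bond and C4-C5 drops to a single bond. At the transition state the labelled atoms bear 0.11 e more charge, signs aside, than at the reactant end of the path. In every 100 steps computed alike whose labelled atoms bear over 0.10 e more charge, signs aside, at the transition state, acetonitrile in the conductor-like model lowers the barrier in 62, raises it in 17 and leaves it about the same in 21: this step belongs to the 21 with about the same barrier; in SMD acetonitrile raises this step's barrier.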